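The forecaster could see the drawn structures of both sides and which bonds change, but it had no energy and no distance from the calculation. A synthetic chemist starts from the same drawing:

`c12c(c(-c3oc(nn3)CNC)cn2ncnc1N[c:7]1[cH:2][c:8](c(F)cc1F)C(=O)NC1CC1)C(C)C.[CH3:5]>>C1C(NC([C:8]2[C@H:2]([C:7](Nc3ncnn4c3c(C(C)C)c(c4)-c3oc(CNC)nn3)C(F)=CC=2F)[CH3:5])=O)C1`

What happens here is an addition of a small carbon radical to a ring carbon of a six-membered aromatic ring.

The substrate is a large molecule, but the action sits on one ring, the one that carries two fluorines. In that ring, C2 bears a hydrogen and stands between C7 and C8. C7 carries the amino nitrogen, and C8 carries the cyclopropyl amide group. The new bond C2-C5 forms between this ring carbon and the methyl carbon. In the product, C7-C2 and C2-C8 are both drawn as single bonds, C2 keeps its hydrogen and also holds the methyl group, and C7 is drawn as the radical centre.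

The forecaster reasoned that the barrier would depend mainly on the cost of giving up the aromatic ring. That cost should be offset by the new bond and by how well the product radical is stabilised. The forecaster judged that the nitrogen at C7 and the amide carbonyl at C8 would both help to stabilise the spin in the product. It expected only part of that help to be felt at an early transition state. The forecaster reasoned that the two groups beside C2 would add only a small penalty for the incoming methyl radical. It concluded that the barrier should lie slightly below that for methyl addition to plain benzene. The forecaster also expected the early transition state to have a long forming C2-C5 bond.

Now for the energies. The measure is gas-phase electronic energy, from the separated molecules. Coordinates and energies rest on OrbMol v2, a neural network potential.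

For the climb to the transition state, the computation finds a 4.2 kcal/mol barrier. The blind forecast of 6.5 kcal/mol for the barrier was 2.3 kcal/mol too high. A single initial conformer lies behind the barrier.

Next comes a reaction energy that comes to -21.8 kcal/mol between the separate, relaxed molecules of the two sides.

Then the geometry, beginning with the two ring bonds at C2. The reactant has C7-C2 of length 1.39 Å at the reactant end of the path and a C2-C8 distance of 1.39 Å in the path's first minimum. The transition state has a C7-C2 distance of 1.41 Å in the transition structure and a C2-C8 distance of 1.42 Å in the transition state. The optimised product has C7-C2 of length 1.50 Å at the path's product end and a C2-C8 distance of 1.51 Å at the path's end.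

That leaves the new bond itself. The product has a C2-C5 separation of 1.55 Å at the path's end, and the transition state has C2-C5 of length 2.23 Å at the saddle. The forecast of 2.28 Å for C2-C5 was 0.05 Å too long. The potential was built to copy ωB97M-V in def2-TZVPD. A correction fitted to DFT on similar steps raised the energy of the separated reactants by four tenths of a kcal/mol.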